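`C=C[C:6]#[N+:1][O-:9].CC/[CH:8]=[CH:5]/[N+](=O)[O-]`

Read from the structures as drawn, each reacting carbon carries one group of its own. C6, the carbon end of the nitrile oxide `C=C[C:6]#[N+:1][O-:9]`, bears a vinyl group; its other neighbour is N1, and N1 in turn carries O9. The formal charges of this molecule stand on N1, positive, and on O9, negative. The second molecule, `CC/[CH:8]=[CH:5]/[N+](=O)[O-]`, is an alkene with one substituent on each end of its double bond C5-C8: a nitro group on C5 and an ethyl group on C8, with one hydrogen on each of these carbons and the two substituents trans across the double bond. The vinyl group, the nitro group and the ethyl group are thus each attached directly to a reacting carbon.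

The whole reaction is `C=C[C:6]#[N+:1][O-:9].CC/[CH:8]=[CH:5]/[N+](=O)[O-]>>C=C[C:6]1=[N:1][O:9][C@@H:8](CC)[C@@H:5]1[N+](=O)[O-]`. The two ends of the three-atom unit C6, N1, O9 add across the alkene: the new bond C6-C5 forms between the carbon of the nitrile oxide and the carbon bearing the nitro group, and the new bond O9-C8 forms between the oxygen and the carbon bearing the ethyl group. In the same step C6-N1 drops to a double bond and C5-C8 drops to a single bond.

The product `C=C[C:6]1=[N:1][O:9][C@@H:8](CC)[C@@H:5]1[N+](=O)[O-]` is a five-membered ring of one oxygen, one nitrogen and three carbons. Read around the ring, the atoms run C6, N1, O9, C8, C5 and back to C6. The vinyl group stays on C6, now a ring carbon double-bonded to N1, and its own double bond is unchanged as drawn. The ethyl group stays on C8, beside the ring oxygen O9, and the nitro group stays on C5, beside C6. C8 and C5 are each drawn as a stereocentre that keeps its one hydrogen.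

For this reaction's class there is a card, counted over 40 reactions that we computed ourselves; as drawn, each is a 1,3-dipolar cycloaddition of a nitrile oxide to an alkene, and each has a path that joins its two ends; all of them pair a nitrile oxide with an (E)-1,2-disubstituted alkene, and have 10 to 12 non-hydrogen atoms in all. At ωB97M-V/def2-TZVP//B3LYP-D3(BJ)/def2-SVP in the gas phase, all energies are electronic; a barrier counts from the separated molecules. The card's barriers have a median of 12.3 kcal/mol; eight of ten lie between 8.7 kcal/mol and 15.9 kcal/mol. How far such an estimate carries, the members show: left out in turn and given the median of the others, they are missed by 3.2 kcal/mol on the mean; for 22% of them the estimate lies within two kcal/mol. For this reaction the estimate, the median of the other members, is 12.8 kcal/mol. Calculated, the barrier is 11.2 kcal/mol. Against the card's middle eight tenths this barrier lies inside the span. At 1.6 kcal/mol too high, the estimate's miss is smaller than the card's mean error of 3.2 kcal/mol. At the saddle point, for C6-C5 the card's middle eight tenths run from 2.09 Å to 2.25 Å, the card's estimate is 2.19 Å, the calculated length 2.23 Å; for O9-C8 the card's middle eight tenths run from 2.24 Å to 2.38 Å, the card's estimate is 2.31 Å, the calculated length 2.18 Å. The saddle point is early, judged by how far the bond changes have come.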